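In the reactant `FC(F)(F)[C:4]1=[CH:5][C@H:9]([B:1]2OCCO2)[CH:3]=[CH:7]1` a ring of five carbons carries two drawn double bonds, C4-C5 and C3-C7. The remaining ring carbon, C9, holds a hydrogen and the boron atom B1. That boron belongs to a second five-membered ring, closed through two oxygen atoms and a two-carbon bridge. The ring neighbours of C9 are C5 and C3, and each of them bears one hydrogen. The trifluoromethyl group stands on C4, which is bonded to C5 on one side and to C7 on the other.

The whole step as drawn is `FC(F)(F)[C:4]1=[CH:5][C@H:9]([B:1]2OCCO2)[CH:3]=[CH:7]1>>FC(F)(F)[C:4]1=[CH:7][C@@H:3]([B:1]2OCCO2)[CH:9]=[CH:5]1`. B1-C3 forms and B1-C9 breaks. In the drawing, C9-C5 rises to a double bond and C7-C4 rises to a double bond, while C3-C7 drops to a single bond and C4-C5 drops to a single bond.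

As drawn, from left to right, this step is a [1,5]-sigmatropic shift of a boryl group around a cyclopentadiene ring. The two sides of this step are mirror images of one molecule, which a drawing without stereo marks does not show: the step is degenerate.

How high does the saddle point between these two ends stand? From which minimum is that height counted, and how far does the number move when the energy method changes while the geometries stay as they are?

An energy needs its convention: unless something else is named, an energy here is an electronic energy at ωB97M-V/def2-TZVP on geometries from B3LYP-D3(BJ)/def2-SVP in the gas phase and a barrier is counted from the reactant at its lowest located minimum. For the passage of B1 from C9 to C3, the calculation arrives at a 13.5 kcal/mol barrier at ωB97M-V/def2-TZVP//B3LYP-D3(BJ)/def2-SVP in the gas phase, in electronic energy, above the reactant at its lowest located minimum.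

The starting point of the count comes next. The minimum at the reactant end of the path is a starting point of its own. Taken from there, the same saddle point carries a 13.4 kcal/mol barrier at ωB97M-V/def2-TZVP//B3LYP-D3(BJ)/def2-SVP in the gas phase, in electronic energy, above the minimum at the reactant end of the path.

The level of theory is the other thing that varies here, on one fixed set of structures. The barrier in electronic energy above the reactant at its lowest located minimum in the gas phase, always with the saddle point and the minima on both sides as optimised at B3LYP-D3(BJ)/def2-SVP, comes to 13.2 kcal/mol at B3LYP-D3(BJ)/def2-SVP, 14.5 kcal/mol at B3LYP/6-31G(d), 10.0 kcal/mol at PBE0-D3(BJ)/def2-SVP and 13.5 kcal/mol at ωB97M-V/def2-TZVP. Each of two further levels can also be set against the level that supplied the geometries. Going from B3LYP-D3(BJ)/def2-SVP to B3LYP/6-31G(d)//B3LYP-D3(BJ)/def2-SVP, in electronic energy in the gas phase, raises the barrier, counted from the reactant at its lowest located minimum, by 1.3 kcal/mol. On the same footing, going from B3LYP-D3(BJ)/def2-SVP to PBE0-D3(BJ)/def2-SVP//B3LYP-D3(BJ)/def2-SVP, in electronic energy in the gas phase, lowers the barrier, counted from the reactant at its lowest located minimum, by 3.2 kcal/mol.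

Where does the step lead? The calculation gives a reaction energy of 0.1 kcal/mol at B3LYP-D3(BJ)/def2-SVP in the gas phase, in electronic energy, between the minima at the two ends of the path. The path ends with a reaction energy of 0.1 kcal/mol at ωB97M-V/def2-TZVP//B3LYP-D3(BJ)/def2-SVP in the gas phase, in electronic energy, between the minima at the two ends of the path.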